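The question is how high the barrier of the following step stands, and how far that number differs from level to level. The reaction as drawn is `[H]/N=[CH:1]\[C@@H:9](C)[CH:7]=O>>C[CH:9]=[C:7]=O.N=[CH2:1]`.

Start with the groups on the reacting atoms. C1 is the imine carbon: it bears one hydrogen and a double bond to a nitrogen, and that nitrogen holds a hydrogen of its own. C7 is the aldehyde carbon: it bears the oxygen and H7. C9 stands between these two carbons and carries a methyl group and a hydrogen, and it is a stereocentre as drawn.

Now compare the two sides. One molecule gives two: `C[CH:9]=[C:7]=O`, which holds C9 and C7, and `[CH2:1]=N`, which holds C1 and H7. C1-H7 forms, C7-H7 breaks and C9-C1 breaks, so one bond forms and two break in the same step. C9-C7 rises to a double bond, and C7 keeps its oxygen. At the saddle point the reacting atoms form a ring of four atoms.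

The saddle point and the minima on both sides were optimised at B3LYP-D3(BJ)/def2-SVP in the gas phase. Every other level here is a single point on those geometries. How high is the barrier at the geometry's own level? What does the reaction energy come to? And what does each of the other levels give for these two numbers?

What follows is electronic energy at B3LYP-D3(BJ)/def2-SVP in the gas phase wherever nothing else is named, with each barrier counted from the minimum at the reactant end of the path. For this saddle point the calculation finds a 72.7 kcal/mol barrier in electronic energy above the minimum at the reactant end of the path at B3LYP-D3(BJ)/def2-SVP in the gas phase. The step as a whole carries a reaction energy of 22.3 kcal/mol in electronic energy between the minima at the two ends of the path at B3LYP-D3(BJ)/def2-SVP in the gas phase.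

The levels can now be taken one functional after another, beginning with the one that stands nearest by name and carries no dispersion term. Its single point yields a 72.3 kcal/mol barrier in electronic energy above the minimum at the reactant end of the path at B3LYP/def2-SVP//B3LYP-D3(BJ)/def2-SVP in the gas phase. For the step as a whole it yields a reaction energy of 20.0 kcal/mol in electronic energy between the minima at the two ends of the path at B3LYP/def2-SVP//B3LYP-D3(BJ)/def2-SVP in the gas phase. What does the dispersion term do to the barrier? At B3LYP-D3(BJ)/def2-SVP, in electronic energy, the D3(BJ) dispersion term moves the barrier, counted from the minimum at the reactant end of the path, by 0.3 kcal/mol, which counts as about the same.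

The next level differs in functional and in basis set. Its single point comes to a 79.3 kcal/mol barrier in electronic energy above the minimum at the reactant end of the path at M06-2X/def2-TZVP//B3LYP-D3(BJ)/def2-SVP in the gas phase. The step as a whole stands at a reaction energy of 22.0 kcal/mol in electronic energy between the minima at the two ends of the path at M06-2X/def2-TZVP//B3LYP-D3(BJ)/def2-SVP in the gas phase. Going from B3LYP-D3(BJ)/def2-SVP to M06-2X/def2-TZVP//B3LYP-D3(BJ)/def2-SVP, in electronic energy in the gas phase, raises the barrier, counted from the minimum at the reactant end of the path, by 6.6 kcal/mol.

One level remains. This single point comes to an 80.3 kcal/mol barrier in electronic energy above the minimum at the reactant end of the path at ωB97M-V/def2-TZVP//B3LYP-D3(BJ)/def2-SVP in the gas phase. For the step as a whole there is a reaction energy of 22.5 kcal/mol in electronic energy between the minima at the two ends of the path at ωB97M-V/def2-TZVP//B3LYP-D3(BJ)/def2-SVP in the gas phase. Going from B3LYP-D3(BJ)/def2-SVP to ωB97M-V/def2-TZVP//B3LYP-D3(BJ)/def2-SVP, in electronic energy in the gas phase, raises the barrier, counted from the minimum at the reactant end of the path, by 7.7 kcal/mol.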